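In `C[C:8](=[O:10])[C:7](C(F)(F)F)=[C:2]=[O:9]` the carbonyl carbon C8 bears a methyl group and the ketene carbon C2 bears O9, while C7, the carbon between them, bears the trifluoromethyl group. In `C[C:8](=[O:10])[C:7](C1CCCC1)=[C:2]=[O:9]` the same C7 bears a cyclopentyl group. Each molecule meets acetylene, and the reaction as drawn for the trifluoromethyl member is `C[C:8](=[O:10])[C:7](C(F)(F)F)=[C:2]=[O:9].[CH:5]#[CH:4]>>C[c:8]1[o:10][cH:5][cH:4][c:2](=[O:9])[c:7]1C(F)(F)F`. Two bonds form: O10-C5 and C2-C4. The product `C[c:8]1[o:10][cH:5][cH:4][c:2](=[O:9])[c:7]1C(F)(F)F` is a six-membered ring with one ring oxygen. The one change therefore sits on C7, which forms no new bond of its own and stands next to C2, an atom that does.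

The forecaster reasoned that the unit running from O10 through C8 and C7 to C2 would accept density from acetylene. It expected the trifluoromethyl group to withdraw density from C8 and C2 and to pull the empty orbital of that unit down. The cyclopentyl group should do the opposite by releasing density weakly and by standing in the way of C4 on its approach to C2. The forecaster concluded that the trifluoromethyl member would have the lower barrier. It reasoned that the gap would stay moderate since C7 would form no bond of its own.

Unless something else is named, an energy here is an electronic energy at ωB97M-V/def2-TZVP on geometries from B3LYP-D3(BJ)/def2-SVP in the gas phase, and a barrier is counted from the separated molecules. On the order of the two members, the blind forecast that the trifluoromethyl member would have the lower barrier holds: the barrier in electronic energy above the separated molecules at ωB97M-V/def2-TZVP//B3LYP-D3(BJ)/def2-SVP in the gas phase for the trifluoromethyl member, 22.4 kcal/mol, is lower than that for the cyclopentyl member, 25.1 kcal/mol. The blind forecast of 2.5 kcal/mol for the gap by which the trifluoromethyl member would lie below the other, both barriers taken in electronic energy above the separated molecules at ωB97M-V/def2-TZVP//B3LYP-D3(BJ)/def2-SVP in the gas phase, came out 0.2 kcal/mol too small, which counts as a hit. Set side by side, the barrier in electronic energy above the separated molecules at ωB97M-V/def2-TZVP//B3LYP-D3(BJ)/def2-SVP in the gas phase of the cyclopentyl member lies 2.7 kcal/mol above that of the trifluoromethyl member.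

The transition states come next. Bond orders are Wiberg bond orders in the IAO basis and charges are IAO charges, at B3LYP-D3(BJ)/def2-SVP. The bond to ask about is C2-C4, beside the carbon that carries the group, and then O10-C5. C2-C4 is further along than O10-C5 at the transition state of the trifluoromethyl member. Across the pair, the two members are about the same in the share of its change in bond order that O10-C5 has made, the share of its change in bond order that C2-C4 has made, the charge on O10, the charge on C2, the charge on C5 and the charge on C4, all at the transition state. On the position along the path, the transition state is early in both members. The step ends at the ring product, and there the reaction energy in electronic energy between the separate, relaxed molecules of the two sides at ωB97M-V/def2-TZVP//B3LYP-D3(BJ)/def2-SVP in the gas phase for the trifluoromethyl member, -56.4 kcal/mol, is higher than that for the cyclopentyl member, -58.8 kcal/mol. One comparison of the barriers remains: the barrier in electronic energy above the separated molecules at B3LYP-D3(BJ)/def2-SVP in the gas phase for the trifluoromethyl member, 15.1 kcal/mol, is lower than that for the cyclopentyl member, 18.5 kcal/mol.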